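`Fc1ccc([N:7]=[N+:4]=[N-:2])cc1.O=C[CH:9]=[CH2:5]`

The ring in which the bonds change has five atoms: N7, N4 and N2 of the azide group, and C5 and C9 of the alkene. The case discussed here is the reaction as drawn, `Fc1ccc([N:7]=[N+:4]=[N-:2])cc1.O=C[CH:9]=[CH2:5]>>O=C[C@H:9]1[N:2]=[N:4][N:7](c2ccc(F)cc2)[CH2:5]1`. As drawn, from left to right, this step is a 1,3-dipolar cycloaddition of an azide to an alkene.

The partners can be read separately. In `Fc1ccc([N:7]=[N+:4]=[N-:2])cc1` the azide group is attached to the fluorinated aryl ring through N7, N4 is the central nitrogen with its formal positive charge, and N2 is the terminal nitrogen with its formal negative charge. In `O=C[CH:9]=[CH2:5]` the double bond C5-C9 carries the aldehyde group on C9, and C5 is a methylene end. The drawn product is `O=C[C@H:9]1[N:2]=[N:4][N:7](c2ccc(F)cc2)[CH2:5]1`. There N7 is joined to C5 and N2 to C9, with the aryl ring on N7 and the aldehyde group on C9. Two bonds form, N7-C5 and N2-C9. C5-C9 drops to a single bond, as does N7-N4. N2-N4 is drawn double on both sides.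

Two conventions apply from here on. By bond order is meant the Wiberg bond order in the IAO basis, by charge the IAO charge. The setting, unless another is named: electronic energy, B3LYP-D3(BJ)/def2-SVP, the gas phase, with a barrier measured from the complex of the two partners.

Three matters are open in this case: where the transition state stands on the path, how high it stands, and how far the forming bonds have come there. The distances to read are N7-C5 and N2-C9. 23% of the way along the stretch of the path in which the bonds change, the electronic energy at B3LYP-D3(BJ)/def2-SVP in the gas phase lies 12.8 kcal/mol above the complex of the two partners; N7-C5 measures 2.27 Å (bond order 0.17), N2-C9 measures 2.50 Å (0.11).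

Where does the transition state lie within that stretch? 45% of the stretch of the path in which the bonds change lies before the transition state. How high is it? The calculation finds a barrier that comes to 16.5 kcal/mol above the complex of the two partners, in electronic energy at B3LYP-D3(BJ)/def2-SVP in the gas phase, set beside a barrier that comes to 19.9 kcal/mol above the complex of the two partners, in electronic energy at ωB97M-V/def2-TZVP//B3LYP-D3(BJ)/def2-SVP in the gas phase. How much of their change in bond order have the forming bonds made at that saddle point? At the transition state the two forming bonds stand, on average, at 36% of their change in bond order; under 40% counts as early and over 60% as late, so it is early; the per cent of the stretch measures something else, the place on the way. The transition state is s-cis: the non-reacting carbonyl group on C9 has its oxygen on the same side of its bond to C9 as the double bond C5-C9. The path runs in one stage.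

The same two bonds, N7-C5 and N2-C9, are read again beyond the saddle point. 51% of the way along the stretch of the path in which the bonds change, the electronic energy at B3LYP-D3(BJ)/def2-SVP in the gas phase lies 16.0 kcal/mol above the complex of the two partners; N7-C5 measures 1.96 Å (bond order 0.48), N2-C9 measures 2.18 Å (0.38). The path goes on beyond the point at 51% of that stretch: the energy there is still 35.5 kcal/mol above the minimum at the product end of the path. The step has a reaction energy of -19.5 kcal/mol between the minima at the two ends of the path, in electronic energy at B3LYP-D3(BJ)/def2-SVP in the gas phase.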